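In the reaction `[BH3-:1][NH3+:3].C[C@H](c1ccccc1Cl)[CH:4]=[O:6]>>[BH2:1][NH2:3].C[C@H](c1ccccc1Cl)[CH2:4][OH:6]`, which bonds between the named atoms have to be made and broken, what sits at the reacting atoms, and what barrier does the calculation give for the step? The step drawn here, read from left to right, is a transfer of two hydrogens from an amine borane to a carbonyl group.

Two bonds have to be made, H3-O6 and H1-C4, and two have to be broken, H3-N3 and B1-H1. Hydrogen H3 passes from nitrogen to oxygen, and hydrogen H1 passes from boron to carbon. The molecule that gives up both hydrogens is `[BH3-:1][NH3+:3]`. In it B1 and N3 are joined by one bond, B1 carries three hydrogens and a formal negative charge, and N3 carries three hydrogens and a formal positive charge. H1 is one of the three on B1, and H3 is one of the three on N3. The molecule that takes them up is the aldehyde `C[C@@H]([CH:4]=[O:6])c1ccccc1Cl`. Its C4 is doubly bonded to O6 and bears one hydrogen of its own and one carbon substituent, and O6 bears nothing else. That substituent carbon is a stereocentre carrying a hydrogen, a methyl group and a six-membered benzene ring. The ring has a chlorine on the carbon next to the one joined to the stereocentre. None of the bonds that change touches the stereocentre or the ring. C4-O6 drops to a single bond. What is new in the alcohol `C[C@@H]([CH2:4][OH:6])c1ccccc1Cl` is the hydroxyl group at O6 and a methylene carbon at C4, which now bears two hydrogens, the former H1 among them. In `[BH2:1][NH2:3]`, B1 and N3 stay joined, each bears two hydrogens, and the formal charges are gone.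

The geometries come from B3LYP-D3(BJ)/def2-SVP; the barriers, electronic energies in the gas phase, count from the complex of the two partners. Counted from the separated molecules this step's barrier at B3LYP-D3(BJ)/def2-SVP is negative, -3.9 kcal/mol: the two first bind to a complex 12.3 kcal/mol below them, and the saddle point still lies below where they started; so the barriers here count from that complex. Keep basis-set superposition in mind: with a double-zeta basis, partners that sit close use each other's basis functions, so the complex and the saddle point both come out a few kcal/mol too low relative to the separated molecules. This step's barrier is 8.4 kcal/mol at B3LYP-D3(BJ)/def2-SVP and 9.8 kcal/mol at B3LYP-D3(BJ)/def2-TZVP: it moves by +1.4 kcal/mol. The 155 steps of its class computed alike show +1.4 kcal/mol in the median for that change, eight of ten between +0.7 kcal/mol and +1.9 kcal/mol: this step lies inside that span. A next step of this class computed alike: its barrier at B3LYP-D3(BJ)/def2-SVP plus the class's median, give or take 0.7 kcal/mol, is what to expect at B3LYP-D3(BJ)/def2-TZVP: it held in eight of ten or more of these steps. For this step too the sum came within the allowance: 9.8 kcal/mol, 0.0 kcal/mol from its barrier at B3LYP-D3(BJ)/def2-TZVP; without the median added the miss is 1.4 kcal/mol; this step is itself among the 155 steps counted.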